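`c1cc([C@@H:7]2[CH:9]=[CH:5][CH2:2][N:1]=[N:3]2)ccn1`

Which bonds have to be made and broken at C7, N3, N1 and C2 can be read off the reaction as drawn: `c1cc([C@@H:7]2[CH:9]=[CH:5][CH2:2][N:1]=[N:3]2)ccn1>>c1cc(/[CH:7]=[CH:9]\[CH:5]=[CH2:2])ccn1.[N:3]#[N:1]`. As drawn, from left to right, this step is a retro-Diels-Alder loss of dinitrogen from a 3,6-dihydropyridazine to a diene.

The reactant, `[CH:5]1=[CH:9][C@@H:7](c2ccncc2)[N:3]=[N:1][CH2:2]1`, is a single six-membered ring in the sequence C7, C9, C5, C2, N1, N3, with two double bonds, C9-C5 and N1-N3. C7 is a ring carbon bearing one hydrogen and a pyridine ring, attached through the pyridine carbon opposite the pyridine nitrogen, and it is a stereocentre as drawn. C2 is a methylene carbon. N1 and N3 carry no substituent. The product side holds two molecules. One is dinitrogen, `[N:3]#[N:1]`, made up of N1 and N3 alone. The other is the open-chain diene `[CH2:2]=[CH:5]/[CH:9]=[CH:7]\c1ccncc1`, a chain of four carbons, C7, C9, C5 and C2, with the pyridine ring at C7 and a terminal methylene at C2. C7-N3 breaks and C2-N1 breaks; each of these separates a carbon from a nitrogen. The N1-N3 double bond becomes a triple bond. C7-C9 rises to a double bond, C5-C2 rises to a double bond, and C9-C5 drops to a single bond. No pair of atoms that stands apart on the reactant side is bonded on the product side. C7 is no stereocentre on the product side, and across C7-C9 the pyridine ring and C5 are drawn cis to each other.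

The class is one in which one molecule becomes two; a single level serves throughout, B3LYP-D3(BJ)/def2-SVP in the gas phase, for geometries and harmonic frequencies too; both reaction energies are taken between the separate, relaxed molecules of the two sides, the reactant side's energy being taken off the product side's. A correction of -3.8 kcal/mol leads from this step's reaction energy of -35.1 kcal/mol in electronic energy to -38.9 kcal/mol with zero-point energy. Every vibration keeps some energy even at absolute zero, its zero-point energy; two molecules made from one have fewer vibrations together than the one had. Whatever the class, over 8,144 computed steps in which one molecule becomes two, the largest with 24 non-hydrogen atoms, the corrections centre on a median of -3.8 kcal/mol, with four in five between -5.0 kcal/mol and -2.4 kcal/mol; for any such step of a class not counted here: take 3.8 kcal/mol off its electronic reaction energy; margin 1.4 kcal/mol. In this class by itself 345 steps are counted: a median correction of -4.0 kcal/mol, with four in five from -4.3 kcal/mol to -3.7 kcal/mol; this step's own correction lies inside that range. To estimate the reaction energy with zero-point energy of a further step of this class, take 4.0 kcal/mol off its electronic reaction energy and allow 0.3 kcal/mol (how far that range reaches from its median); the margins told here describe the correction's spread, not the reaction energy's accuracy. For this step the coarser estimate, -38.9 kcal/mol, meets the computed value to the tenth. By the class's rule the estimate is -35.1 kcal/mol less 4.0 kcal/mol, or -39.1 kcal/mol: a gap of 0.2 kcal/mol to the computed -38.9 kcal/mol, inside that rule's margin of 0.3 kcal/mol; the nearer estimate is the coarser one.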